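Start with the drawing: `COC(OC)[C@H:9]([SiH3:1])[C:8](C)=[O:2]>>COC(OC)/[CH:9]=[C:8](\C)[O:2][SiH3:1]`. Here C9 carries a silyl group, a hydrogen, the acetyl carbon C8 and a dimethoxymethyl group, and C8 also holds the carbonyl oxygen O2. The partner `C[C:8](=[O:2])[C@H:9]([SiH3:1])c1ccncc1` has the same acetyl and silyl groups on that carbon, with a 4-pyridyl group in place of the dimethoxymethyl group. The one change sits directly on C9, an atom that loses a bond. In both members Si1-C9 breaks and Si1-O2 forms, while C9-C8 rises to a double bond and C8-O2 drops to a single bond.

From these structures the forecaster reasoned that the barrier would depend mostly on how well the group on C9 could support negative charge and an incipient double bond at that carbon. The forecaster thought the 4-pyridyl ring could spread that charge by conjugation and would also conjugate with the forming double bond. It expected the dimethoxymethyl group to help only a little by pulling through its bonds and to offer no pi system for the charge. The forecaster concluded that the 4-pyridyl member would have the lower barrier and guessed a figure for the gap.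

The setting, unless another is named: electronic energy, ωB97M-V/def2-TZVP//B3LYP-D3(BJ)/def2-SVP, the gas phase; a barrier is measured from the reactant at its lowest located minimum. On the order of the two members, the blind forecast that the 4-pyridyl member would have the lower barrier holds: the barrier in electronic energy above the reactant at its lowest located minimum at ωB97M-V/def2-TZVP//B3LYP-D3(BJ)/def2-SVP in the gas phase for the 4-pyridyl member, 23.7 kcal/mol, is lower than that for the dimethoxymethyl member, 27.3 kcal/mol. The blind forecast of 5.0 kcal/mol for the gap by which the 4-pyridyl member would lie below the other, both barriers taken in electronic energy above the reactant at its lowest located minimum at ωB97M-V/def2-TZVP//B3LYP-D3(BJ)/def2-SVP in the gas phase, came out 1.4 kcal/mol too large, which counts as a hit. In plain figures, the barrier in electronic energy above the reactant at its lowest located minimum at ωB97M-V/def2-TZVP//B3LYP-D3(BJ)/def2-SVP in the gas phase of the dimethoxymethyl member lies 3.6 kcal/mol above that of the 4-pyridyl member.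

Now the transition states. The group that was changed sits on C9. Next to ask about is Si1-C9, the bond that breaks at that carbon, and then Si1-O2, the bond that forms at the oxygen. Bond orders are Wiberg bond orders in the IAO basis, at B3LYP-D3(BJ)/def2-SVP. For these two bonds, the two members are about the same in the Si1-O2 distance, the Si1-C9 distance, the share of its change in bond order that Si1-O2 has made and the share of its change in bond order that Si1-C9 has made, all at the transition state. At the transition state of the 4-pyridyl member, Si1-C9 and Si1-O2 are about equally far along. Seen along the whole path, the transition state is central in both members.

The step ends with Si1 bound to O2, and the reaction energy in electronic energy between the reactant and the product, each at its lowest located minimum at ωB97M-V/def2-TZVP//B3LYP-D3(BJ)/def2-SVP in the gas phase for the 4-pyridyl member, -9.7 kcal/mol, is lower than that for the dimethoxymethyl member, -7.6 kcal/mol. For the level that supplied the geometries, the barrier in electronic energy above the reactant at its lowest located minimum at B3LYP-D3(BJ)/def2-SVP in the gas phase for the dimethoxymethyl member, 31.1 kcal/mol, is higher than that for the 4-pyridyl member, 26.4 kcal/mol.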